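The groups on and next to the reacting atoms can be read straight off the drawing: `CC(=O)[N-:7][N+:5](C)=[CH2:2].CC(=O)N[CH:4]=[CH2:9]>>CC(=O)N[C@H:4]1[CH2:2][N:5](C)[N:7](C(C)=O)[CH2:9]1`. As drawn, from left to right, this step is a 1,3-dipolar cycloaddition of an azomethine imine to an alkene. On the left stands the dipole, `[CH2:2]=[N+:5](C)[N-:7]C(C)=O`: an acetyl group sits on N7, which carries the formal negative charge, and its neighbour N5 carries the formal positive charge, a methyl group and a double bond to C2, a methylene end. Beside it stands the alkene, `[CH2:9]=[CH:4]NC(C)=O`: C4 bears the acetamido group and one hydrogen, and C9 is the alkene's methylene end. The right side shows one neutral molecule, `CC(=O)N[C@H:4]1[CH2:2][N:5](C)[N:7](C(C)=O)[CH2:9]1`, with a five-membered ring of three carbons and two nitrogens. Two bonds are new: C2-C4 joins the methylene end of the dipole to the carbon bearing the acetamido group, and N7-C9 joins the acetyl-bearing nitrogen to the alkene's methylene end. No bond breaks outright. C2-N5 drops to a single bond, and C4-C9 drops to a single bond. The formal charges on N5 and N7 are gone on the product side. C4 now has four different neighbours, namely hydrogen, the acetamido nitrogen, C2 and C9, and the product is drawn with a set configuration there. Electronic energies in the gas phase are used throughout; only the level of the energy changes: the geometries are those of B3LYP-D3(BJ)/def2-SVP; each reaction energy is taken between the separate, relaxed molecules of the two sides. This step's reaction energy is -34.4 kcal/mol at B3LYP/def2-SVP and -42.9 kcal/mol at B3LYP-D3(BJ)/def2-SVP: a shift of -8.5 kcal/mol. Among the 238 steps counted for this class, shifts run from -10.7 kcal/mol to -7.3 kcal/mol in eight cases of ten, with a median of -8.8 kcal/mol; among those counted, this step lies inside that span. On a further step of the class, the class's rule gives its reaction energy at B3LYP-D3(BJ)/def2-SVP as the one at B3LYP/def2-SVP less 8.8 kcal/mol, with a margin of 1.9 kcal/mol, that span's farthest reach from its median; it is the shift's spread that the margin measures: how near either level comes to the true value is another matter. Applied to this step, the rule turns -34.4 kcal/mol into -43.2 kcal/mol (less 8.8 kcal/mol); the calculation at B3LYP-D3(BJ)/def2-SVP has -42.9 kcal/mol, a gap of 0.3 kcal/mol, inside the margin.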